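`[H]/N=[N+:9]1/C(=N/[H])[CH-:8][CH2:6]1`

What happens in this step, bond by bond, and how high is its barrier?

The bonds to name are C6-N9 and C8-C6 in `[H]/N=[N+:9]1/C(=N/[H])[CH-:8][CH2:6]1>>[H]/N=C([CH:8]=[CH2:6])/[N:9]=N/[H]`. The steps of one class all share one pattern of changing bonds between the same elements; in this step a carbon-nitrogen bond breaks and a carbon-carbon single bond becomes a double bond; the members are steps that start from one molecule, taken from a public data set and computed anew. For the class it counts which bonds change and which of them share an atom, nothing else in the molecule; no member has more than 10 non-hydrogen atoms.

The reactant is a neutral molecule built on a four-membered ring of one nitrogen and three carbons. N9 carries the formal positive charge, and outside the ring it bears a double bond to a nitrogen with one hydrogen. C6 is a methylene group, with two hydrogens, bonded to N9 and to C8. C8 has one hydrogen and the formal negative charge. The fourth ring atom, an unlabelled carbon, stands between C8 and N9 and bears its own double bond to an outer nitrogen with one hydrogen.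

In the step, C6-N9 breaks and the ring opens, while C8-C6 rises to a double bond. The product is an open chain with a new terminal carbon-carbon double bond, in which C6 is the methylene end and C8 is attached to the unlabelled carbon. N9 is now neutral and bonded to that same carbon and to its outer nitrogen, and C8 is neutral too.

Gas phase, electronic energies, barriers from the minimum at the reactant end of the path; the geometries come from B3LYP-D3(BJ)/def2-SVP. At B3LYP-D3(BJ)/def2-SVP this step's barrier is 9.7 kcal/mol, at ωB97M-V/def2-TZVP 10.7 kcal/mol: a move by +1.0 kcal/mol. That move has a median of +2.2 kcal/mol in its class (87 steps computed alike) and runs from +0.6 kcal/mol to +4.3 kcal/mol in eight of ten: this step lies inside that span. A next step of this class computed alike: its barrier at B3LYP-D3(BJ)/def2-SVP plus the class's median, give or take 2.1 kcal/mol, is what to expect at ωB97M-V/def2-TZVP: it held in eight of ten or more of these steps. Taken as it is, this step's barrier at B3LYP-D3(BJ)/def2-SVP misses the one at ωB97M-V/def2-TZVP by 1.0 kcal/mol; once the median is added the distance is 1.2 kcal/mol (the sum: 11.9 kcal/mol): within the allowance; on this step the median added makes the miss larger, not smaller. This step belongs to the 87 steps counted.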